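A: The forecaster could see the structures, the bonds that change and what was asked; it could see no number of the calculation.

B: Show me the step.

A: `c1(F)ccc(/[N:11]=[CH:5]\[C@@H](C)C(=O)CCCCCCC)cc1.C1CC[CH:4]=[C:8]([N:6]2CCC[C@H]2[C:3](=O)[OH:1])C1>>c1(F)ccc(cc1)[NH:11][C@@H:5]([C@@H](C)C(CCCCCCC)=O)[C@H:4]1/[C:8](=[N+:6]2\CCC[C@H]2[C:3](=O)[O-:1])CCCC1`

A: As drawn, the step is an addition of a proline enamine to an imine.

B: What can be read off the drawing alone?

A: C5-C4 forms, N11-H1 forms and H1-O1 breaks. C4 and C8 are the two carbons of the enamine double bond, with N6 on C8. C5 and N11 are the two ends of the imine double bond, and H1 sits on O1 of the acid in the reactant. The product carries a positive charge on N6 and a negative charge on O1.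

B: What did the forecaster make of that?

A: The forecaster reasoned that C4 would attack C5 while the acid delivered H1 to N11. It expected both events within one cyclic saddle point.

B: And the proton?

A: The forecaster argued that N11 would become strongly basic as C5 took up electron density. It also reasoned that an imine nitrogen would be more basic than a carbonyl oxygen. It expected H1-O1 to be clearly stretched, with the proton roughly shared.

B: The carbon-carbon contact?

A: The forecaster reasoned that the separating charges would need to stay close together, so it expected a fairly short C5-C4 distance.

B: And the height of the barrier?

A: The forecaster thought that the acid would bind N11 beforehand, so part of the activation should be in place. It expected the joining of two branched carbons and the tight cycle to cost something in return.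

B: Now the calculation.

A: Both geometries and energies were taken from OrbMol v2, which is a neural network potential. Barriers start from the two partners' complex, as gas-phase free energy (298 K, 1 atm, Grimme's treatment of low modes), unless noted.

B: How long is the forming carbon-carbon bond?

A: The product shows a C5-C4 distance of 1.57 Å at the end of the path, and the computed saddle point has a C5-C4 distance of 2.29 Å at the saddle. The forecast of 2.05 Å for C5-C4 was 0.24 Å too short.

B: And the bond that breaks?

A: The reactant has H1-O1 measuring 0.99 Å at the reactant end, and the saddle point shows H1-O1 at 1.55 Å at the saddle point. The guess of 1.20 Å for H1-O1 came out 0.35 Å too short.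

B: What about the nitrogen side of H1?

A: The saddle point has N11-H1 at 1.06 Å in the transition structure, and the product has N11-H1 measuring 1.02 Å at the product end.

B: How far have the bonds changed at the transition state?

A: The bond orders are of Wiberg's kind, computed with GFN2-xTB. For the three drawn changes, the calculation gives a bond order of 0.31 for C5-C4 at the saddle point, a bond order of 0.76 for N11-H1 and a bond order of 0.13 for H1-O1.

B: And around the enamine unit?

A: There the saddle point carries a bond order of 1.40 for C8-C4 and a bond order of 1.34 for N6-C8.

B: The imine and the carboxyl group?

A: These two show a bond order of 1.43 for C5-N11 and a bond order of 1.40 for O1-C3.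

B: What about the energies?

A: The step comes with a reaction energy of 9.7 kcal/mol from start to end of the path.

B: How high is the saddle point?

A: The calculation arrives at a 26.0 kcal/mol barrier. The blind guess of 14.0 kcal/mol for the barrier proved 12.0 kcal/mol too low. The path began from a single initial conformer. The potential stands in for ωB97M-V in def2-TZVPD. The energy of the saddle point was lowered by three tenths of a kcal/mol, a shift fitted to DFT on like steps.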